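On seeing `C/[N:2]=[C:4](\C)[O:3][C:9](=O)c1c(F)c(F)c(F)c(F)c1F>>C[N:2]([C:4](C)=[O:3])[C:9](=O)c1c(F)c(F)c(F)c(F)c1F`, the forecaster thought of an acyl group passing from oxygen to nitrogen within one molecule.

As drawn, from left to right, this step is a Mumm rearrangement.

Take the left side atom by atom. C9 is a carbonyl carbon that bears the pentafluorophenyl ring and is bound to O3. O3 is also bound to C4, which carries a methyl group and is joined by a double bond to N2, and N2 carries a methyl group of its own. On the right, N2 has three carbon neighbours: its methyl group, C4 and C9. C4 now has a double bond to O3 and a single bond to N2. The drawing asks for one new bond, N2-C9, and one lost bond, O3-C9.

What should the step cost? The forecaster reasoned that the pentafluorophenyl ring should make C9 a very electrophilic carbonyl carbon, ready to take up the nitrogen. It also reasoned that the two methyl groups should mildly raise the nucleophilicity of N2. The forecaster pictured N2 reaching C9 across a tight ring of N2, C4, O3 and C9, and it judged that forcing that ring should work against the reaction. The forecaster balanced the activation at C9 against that ring and expected a barrier somewhat below that of an unactivated acyl shift.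

What should the transition state look like? The forecaster reasoned that a more stable product and a strongly activated electrophile should keep the transition state from lying late. It expected N2-C9 to be still long at that point and O3-C9 to be moderately stretched. It concluded that the transition state should be essentially central, with both distances near those of a tetrahedral-like carbonyl carbon in a tight ring.

How high is the climb, then? Energies are given in electronic energy with zero-point energy at ωB97M-V/def2-TZVP//B3LYP-D3(BJ)/def2-SVP in the gas phase, unless something else is named, and a barrier is counted from the reactant at its lowest located minimum. The calculation arrives at a barrier in electronic energy with zero-point energy above the reactant at its lowest located minimum at ωB97M-V/def2-TZVP//B3LYP-D3(BJ)/def2-SVP in the gas phase that comes to 17.7 kcal/mol. The blind forecast of 28.0 kcal/mol for the barrier in electronic energy with zero-point energy above the reactant at its lowest located minimum at ωB97M-V/def2-TZVP//B3LYP-D3(BJ)/def2-SVP in the gas phase was 10.3 kcal/mol too high.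

What separates the two ends of the path? For the whole step the computed result is a reaction energy of -16.9 kcal/mol in electronic energy with zero-point energy between the separate, relaxed molecules of the two sides at ωB97M-V/def2-TZVP//B3LYP-D3(BJ)/def2-SVP in the gas phase.

What kind of point is the saddle? The optimised structure has a single imaginary frequency of 322i cm-1. N2-C9 makes up 52% of the stretching of the two forming and breaking bonds in the imaginary mode, and O3-C9 makes up 48% of the stretching of the two forming and breaking bonds in the imaginary mode.

How long are the two changing bonds? On the nitrogen side, the optimised structures have N2-C9 at 1.40 Å at the product end of the path and N2-C9 at 1.83 Å at the transition state. The forecast of 1.95 Å for N2-C9 was 0.12 Å too long, which counts as a hit.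

On the oxygen side, the same structures have O3-C9 at 1.37 Å at the reactant end of the path and O3-C9 at 1.66 Å at the transition state. The forecast of 1.80 Å for O3-C9 was 0.14 Å too long, which counts as a hit.

By bond order is meant the Wiberg bond order in the IAO basis, by charge the IAO charge, at B3LYP-D3(BJ)/def2-SVP. What do the reacting atoms carry along the way? The pair for nitrogen is -0.31 e on N2 at the reactant end of the path and -0.24 e on N2 at the transition state. The pair for the oxygen that leaves is -0.32 e on O3 at the reactant end of the path and -0.41 e on O3 at the transition state. The pair for the acyl carbon is 0.53 e on C9 at the reactant end of the path and 0.50 e on C9 at the transition state.

How far have the bonds come at the saddle point? The calculation has N2-C9 with a bond order of 0.47 and O3-C9 with a bond order of 0.56. Around C4 it has C4-O3 with a bond order of 1.25 and C4-N2 with a bond order of 1.57. N2-C9 stands at 42% of its change in bond order, and O3-C9 stands at 44% of its change in bond order. The two forming and breaking bonds have made 43% of their change in bond order on average, which comes with a synchronicity of 0.98 at the transition state. O3-C9 and N2-C9 are about equally far along at the transition state. The blind forecast that the transition state would be central holds: this is a central transition state.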